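A: Every bond stays in place on both sides of the step, in molecule A, `c1c(Cl)c[cH:7][c:2](-[n:1]2[c:8](-[c:4]3ccc(Cl)cc3)c(c([n:6]2)-c2oc(-c3sccc3)nn2)C)[c:5]1Cl`, and in molecule B, `[c:10]1(-[c:14]2[cH:9]ccn[c:16]2[Cl:12])[c:15](-[c:11]2c(Cl)ncc[cH:13]2)[n+:17](o[n:18]1)[O-]`. Each ring keeps its substituents, and the drawing at the end repeats the drawing at the start.
B: Each shows a rotation around the bond between two aromatic rings, through the flat form.
A: Both axes run from a nitrogen-bearing ring to an aromatic ring carrying chlorine. In molecule A the axis leaves pyrazole nitrogen N1 for C2 of a benzene ring; in molecule B it leaves C10 of an oxadiazole oxide ring for C14 of a pyridine ring.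
B: A neural network potential named OrbMol v2 produced both energies and geometries.
A: Begin with the flanks. Around N1-C2 of molecule A, N6 is bare, C8 bears an aryl ring, C7 bears a hydrogen and C5 bears a chlorine. Around C14-C10 of molecule B, C15 bears an aryl ring, N18 is bare, C16 bears a chlorine and C9 bears a hydrogen.
B: That puts the same set of neighbours at both axes, on different rings.
A: These molecules differ in more than the groups next to the axis.
B: Yes: the pyrazole of molecule A holds a methyl group and an oxadiazole ring bearing a thiophene ring, while the oxadiazole oxide of molecule B holds another chloropyridine ring at C15.
A: Take the first passage. In the flat form of molecule A C8 lines up with C7, and N6 with C5. In the form it leaves the twist about N1-C2 of molecule A is about 70°, at the saddle point 0°, in the form it reaches about 70°. Where C8 of molecule A passes C7, C4···H7 closes to 2.20 Å at the saddle point. The group joined through C8-C4 of molecule A turns as well.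
B: Now the other passage. Going through the plane brings C16 of molecule B past N18 and C9 past C15. The twist about C14-C10 of molecule B goes from about 90° in the form it leaves to 5° at the saddle point and to about 60° in the form it reaches. Where C16 of molecule B passes N18, Cl12···N18 closes to 2.87 Å at the saddle point. Where C9 of molecule B passes C15, H9···C11 closes to 2.37 Å at the transition state. C14-C10 of molecule B moves from 1.47 Å through 1.48 Å at the transition state to 1.47 Å. A turn about C15-C11 of molecule B comes with the motion.
A: Those attached rings are a chlorophenyl ring at C4 and a chloropyridine ring at C11.
B: The potential imitates ωB97M-V with def2-TZVPD.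
A: What do the climbs come to?
B: Energies are gas-phase electronic energy, counted from the starting form. The computation returns an 11.2 kcal/mol barrier for molecule A and a saddle point 5.0 kcal/mol above the start for molecule B.
A: A single starting conformer stands behind each barrier.
B: And the ends of each path? The end minus the start of molecule A is 0.1 kcal/mol, too little to call one the lower. The end minus the start of molecule B is 0.0 kcal/mol, too little to call one the lower.
A: From molecule B to molecule A the barrier goes up by 6.2 kcal/mol.
B: Those figures belong to the paths traced here.
A: Each molecule has one located saddle point here, and others may exist.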